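The isopropyl member: `[CH:9]#[N+:6][O-:1].CC(C)OC(=O)[CH:4]=[CH2:8]>>CC(C)OC(=O)[C@H:4]1[O:1][N:6]=[CH:9][CH2:8]1`. The allyl member: `[CH:9]#[N+:6][O-:1].C=CCOC(=O)[CH:4]=[CH2:8]>>C=CCOC(=O)[C@@H:4]1[O:1][N:6]=[CH:9][CH2:8]1`. The pair shown is made of two reactions of a single class: from left to right as drawn, a 1,3-dipolar cycloaddition of a nitrile oxide to an alkene each time.

Both members start from the same nitrile oxide, the chain C9, N6, O1, with a triple bond between C9 and N6, a positive charge on N6 and a negative charge on O1. Its partner in each member is an ester whose terminal carbon C8 is double-bonded to C4, and C4 carries the ester group. On the right-hand side of each member stands one molecule, a five-membered ring of O1, N6, C9, C8 and C4, with the ester group on C4 and the two formal charges gone. Two bonds are new there: C9-C8 and O1-C4 form. No bond is lost outright: C9-N6 drops to a double bond, and C8-C4 drops to a single bond. The one group changed is the one on the single-bonded oxygen of the ester: an isopropyl group in the isopropyl member, an allyl group in the allyl member. On both sides this group stands further off from the atoms whose bonds change: that oxygen is bonded to the carbonyl carbon, and the carbonyl carbon to C4.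

For both members the reaction energy is taken between the separate, relaxed molecules of the two sides, right-hand side less left-hand side; reactants and products keep the structures optimised at B3LYP-D3(BJ)/def2-SVP, where their harmonic frequencies are computed as well; lower means further towards the negative; at 1.0 kcal/mol or less apart, two reaction energies are too close to call; only the kind of energy changes; level and medium stay B3LYP-D3(BJ)/def2-SVP and the gas phase; free energy is meant at 298.15 K, with each molecule as an ideal gas at 1 atm; two molecules end as one in both reactions: translation and rotation are given up for vibration, a loss of entropy that the free energy counts and the electronic energy does not. In electronic energy the reaction energy of the isopropyl member is -40.3 kcal/mol and that of the allyl member -41.5 kcal/mol; the difference comes to 1.2 kcal/mol, and the lower value belongs to the allyl member. The reaction energies in free energy are -24.4 kcal/mol (the isopropyl member) and -24.5 kcal/mol (the allyl member); neither is named as the lower, since 0.1 kcal/mol is too close to call. The allyl member's reaction energy less the isopropyl member's equals the energy of an exchange on paper, in which the allyl member's reaction runs forwards and the isopropyl member's backwards. The step from electronic energy to free energy changes the reaction energy of the isopropyl member by +15.9 kcal/mol and that of the allyl member by +17.0 kcal/mol; that takes the difference from -1.2 kcal/mol to -0.1 kcal/mol: a change of 1.1 kcal/mol. The count for this class covers 865 pairs built from 961 reactions: the median shift of a reaction energy is 17.2 kcal/mol in size, the median change of a difference 0.5 kcal/mol; eight in ten differences change by 1.0 kcal/mol or less; a lower member can be named in electronic energy in 624 pairs: in free energy the same member is lower in 553, the other in none, and the call is too close in 71; this pair is part of that count. For a pair of the class that was not counted, the difference in electronic energy is kept as the estimate in free energy, with 1.0 kcal/mol either way covering eight cases out of ten; the ranking is kept in 553 of 624 ranked pairs; one reaction energy alone shifts by 17.2 kcal/mol in the median, at least double the 0.5 kcal/mol of a difference; the 1.0 kcal/mol reflects how the differences scatter, not how accurate the harmonic treatment is. This pair: a change of 1.1 kcal/mol in the difference, outside the 1.0 kcal/mol that covers eight pairs in ten; the allyl member lies lower in electronic energy, while in free energy no lower member can be named.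

How often such an estimate holds was counted on some computed cases of the class; for further cases it may hold less often.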